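I start with what is drawn. In `CO[B:7](OC)[CH2:9]/[CH:8]=[CH:2]/Cl` the boron B7 carries two methoxy groups and the methylene C9. C9 is joined to C8, C8 is double-bonded to C2, and C2 bears the chlorine. The partner is `[CH2:6]=[O:5]`, a carbonyl group with only hydrogens on C6. The product is `CO[B:7](OC)[O:5][CH2:6][C@H:2](Cl)[CH:8]=[CH2:9]`.

Which bonds must change? C2-C6 forms. B7-O5 forms. C9-B7 breaks. C8-C9 rises to a double bond, C2-C8 drops to a single bond, and O5-C6 drops to a single bond. The reacting atoms form a ring of six atoms at the transition state, a chair.

Now a forecast made from the structures alone. The forecaster reasoned that the methoxy groups feed lone-pair density into the empty boron orbital, so that boron should bind O5 less readily. It reasoned that the chlorine on C2 would pull density out of the alkene and slow the carbon-carbon bond formation. The forecaster judged the aldehyde to be the smallest and most electrophilic of its kind, so the climb was expected at the low end for such allyl transfers. For the reaction energy, the forecaster argued that the new boron-oxygen bond should outweigh the boron-carbon bond given up. It thought that the new carbon-carbon single bond would be worth more than the carbonyl pi bond. It expected a small penalty for moving chlorine to a saturated carbon and for ending with a terminal alkene.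

I need a convention before any number: energies are given in electronic energy at ωB97M-V/def2-TZVP//B3LYP-D3(BJ)/def2-SVP in the gas phase, unless something else is named, and a barrier is counted from the separated molecules. For this saddle point the calculation finds a barrier in electronic energy above the separated molecules at ωB97M-V/def2-TZVP//B3LYP-D3(BJ)/def2-SVP in the gas phase that comes to 2.7 kcal/mol. On the height of the climb, the blind forecast of 14.0 kcal/mol for the barrier in electronic energy above the separated molecules at ωB97M-V/def2-TZVP//B3LYP-D3(BJ)/def2-SVP in the gas phase was 11.3 kcal/mol too high. The two sides are linked by a reaction energy in electronic energy between the separate, relaxed molecules of the two sides at ωB97M-V/def2-TZVP//B3LYP-D3(BJ)/def2-SVP in the gas phase that comes to -49.7 kcal/mol. The blind forecast of -24.0 kcal/mol for the reaction energy in electronic energy between the separate, relaxed molecules of the two sides at ωB97M-V/def2-TZVP//B3LYP-D3(BJ)/def2-SVP in the gas phase was 25.7 kcal/mol too high.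

That barrier is one reading of the saddle point. I go through the other kinds of energy in turn. Zero-point energy is the vibrational energy that a molecule keeps even in its lowest vibrational state. Adding it, going from electronic energy to electronic energy with zero-point energy at B3LYP-D3(BJ)/def2-SVP in the gas phase raises the barrier, counted from the separated molecules, by 2.5 kcal/mol. Next the thermal step: going from electronic energy to enthalpy at B3LYP-D3(BJ)/def2-SVP in the gas phase moves the barrier, counted from the separated molecules, by 0.9 kcal/mol, which counts as about the same. Then free energy, where going from electronic energy to free energy (harmonic, 1 atm) at B3LYP-D3(BJ)/def2-SVP in the gas phase raises the barrier, counted from the separated molecules, by 15.8 kcal/mol. With the low modes treated differently, I get a barrier in free energy (low modes after Grimme, 1 atm) above the separated molecules at ωB97M-V/def2-TZVP//B3LYP-D3(BJ)/def2-SVP in the gas phase that comes to 18.0 kcal/mol. The standard state is left, and changing it gives a barrier in free energy (low modes after Grimme, 1 M) above the separated molecules at ωB97M-V/def2-TZVP//B3LYP-D3(BJ)/def2-SVP in the gas phase that comes to 16.1 kcal/mol.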